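Start with the alkyne in `CC(C)(c1c(F)c(F)c(F)c(F)c1F)[C:7]#[CH:5].Cl[B:9](Cl)[Cl:6]>>CC(C)(c1c(F)c(F)c(F)c(F)c1F)/[C:7](=[CH:5]/[Cl:6])[B:9](Cl)Cl`. C5 is the terminal carbon and carries one hydrogen. C7 carries a quaternary carbon, and that carbon bears two methyl groups and a benzene ring with five fluorines on it. The other partner is boron with three chlorines, and Cl6 is one of those three. In the drawn product, boron stands on C7, next to the quaternary carbon, and Cl6 stands on C5, beside the hydrogen. Boron keeps its other two chlorines.

Reading the bonds off the drawing, C7-B9 forms, C5-Cl6 forms and B9-Cl6 breaks. That makes two new bonds and one lost, and the carbon-carbon triple bond ends up as a double bond. The step drawn here, read from left to right, is a haloboration of an alkyne, boron and the halogen adding to one side over four centres.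

The saddle point of this step and the minima on both sides were optimised at B3LYP-D3(BJ)/def2-SVP in gas phase. Every other level here is a single point on those structures. Energies are given in electronic energy at B3LYP-D3(BJ)/def2-SVP in the gas phase and a barrier is counted from the separated molecules, unless something else is named. How high is the barrier to this addition? How much does the number change when the level changes? And what does each level say about the energy of the product?

Take the changes of level one at a time. For the first single point, set against B3LYP-D3(BJ)/def2-SVP, PBE0-D3(BJ)/def2-TZVP//B3LYP-D3(BJ)/def2-SVP raises the barrier, counted from the separated molecules, by 2.9 kcal/mol; both barriers are in electronic energy in the gas phase. The second single point brings in another functional and another basis set: set against B3LYP-D3(BJ)/def2-SVP, ωB97X-D/6-311+G(d,p)//B3LYP-D3(BJ)/def2-SVP raises the barrier, counted from the separated molecules, by 5.9 kcal/mol; both barriers are in electronic energy in the gas phase. The third keeps the functional of the second and swaps the basis set: set against B3LYP-D3(BJ)/def2-SVP, ωB97X-D/def2-TZVP//B3LYP-D3(BJ)/def2-SVP raises the barrier, counted from the separated molecules, by 8.7 kcal/mol; both barriers are in electronic energy in the gas phase.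

Now the barriers themselves, in the same sequence. The geometry's own level gives the step a barrier of 13.0 kcal/mol at B3LYP-D3(BJ)/def2-SVP in the gas phase, in electronic energy, above the separated molecules. The first single point gives a barrier of 15.9 kcal/mol at PBE0-D3(BJ)/def2-TZVP//B3LYP-D3(BJ)/def2-SVP in the gas phase, in electronic energy, above the separated molecules. From the second comes a barrier of 18.9 kcal/mol at ωB97X-D/6-311+G(d,p)//B3LYP-D3(BJ)/def2-SVP in the gas phase, in electronic energy, above the separated molecules. The third brings a barrier of 21.7 kcal/mol at ωB97X-D/def2-TZVP//B3LYP-D3(BJ)/def2-SVP in the gas phase, in electronic energy, above the separated molecules.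

That leaves the far end of the path, the drawn product set against the two starting molecules. The geometry's own level gives a -20.9 kcal/mol reaction energy at B3LYP-D3(BJ)/def2-SVP in the gas phase, in electronic energy, between the separate, relaxed molecules of the two sides. The first single point gives a -20.3 kcal/mol reaction energy at PBE0-D3(BJ)/def2-TZVP//B3LYP-D3(BJ)/def2-SVP in the gas phase, in electronic energy, between the separate, relaxed molecules of the two sides. From the second comes a -17.4 kcal/mol reaction energy at ωB97X-D/6-311+G(d,p)//B3LYP-D3(BJ)/def2-SVP in the gas phase, in electronic energy, between the separate, relaxed molecules of the two sides. The third brings a -16.3 kcal/mol reaction energy at ωB97X-D/def2-TZVP//B3LYP-D3(BJ)/def2-SVP in the gas phase, in electronic energy, between the separate, relaxed molecules of the two sides.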